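Look at the bonds you have to make and break in `[H]/N=[CH:3]\[C@@H:8](C)[C:7](=O)[NH:1]C>>C[CH:8]=[C:7]=O.[H]/N=[CH:3]\[NH:1]C`: N1-C3 forms, C8-C3 breaks and N1-C7 breaks. What happens to the atoms left behind? C8-C7 rises to a double bond, and C7 keeps its oxygen. Now follow N1: it leaves C7 and ends up on C3, the carbon that carries the double bond to nitrogen. One molecule, `[H]/N=C\[C@@H](C)C(=O)NC`, has become two, `CC=C=O` and `[H]/N=C\NC`.

Where do the reacting atoms stand at the saddle point? N1, C3, C8 and C7 form a ring of four atoms there. The saddle point and the minima on both sides were optimised at B3LYP-D3(BJ)/def2-SVP, and every other level you meet in this case is a single point on those geometries.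

That leaves two open questions for you. How high is the barrier at the geometry's own level, and how far do the numbers differ from level to level?

The level is B3LYP-D3(BJ)/def2-SVP in the gas phase and the energies are given in electronic energy, unless something else is named; a barrier is counted from the minimum at the reactant end of the path. For this step the calculation finds a barrier in electronic energy above the minimum at the reactant end of the path at B3LYP-D3(BJ)/def2-SVP in the gas phase that comes to 71.3 kcal/mol. And the energy of the products? The step ends with a reaction energy in electronic energy between the minima at the two ends of the path at B3LYP-D3(BJ)/def2-SVP in the gas phase that comes to 26.5 kcal/mol.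

Which level do we take next? Take M06-2X/def2-TZVP. On those geometries you now read a barrier in electronic energy above the minimum at the reactant end of the path at M06-2X/def2-TZVP//B3LYP-D3(BJ)/def2-SVP in the gas phase that comes to 73.4 kcal/mol. The two ends of the path are separated by a reaction energy in electronic energy between the minima at the two ends of the path at M06-2X/def2-TZVP//B3LYP-D3(BJ)/def2-SVP in the gas phase that comes to 25.9 kcal/mol. What is the shift for the barrier? Here it is: going from B3LYP-D3(BJ)/def2-SVP to M06-2X/def2-TZVP//B3LYP-D3(BJ)/def2-SVP, in electronic energy in the gas phase, raises the barrier, counted from the minimum at the reactant end of the path, by 2.1 kcal/mol.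

Now one more level, ωB97M-V/def2-TZVP. The saddle point here carries a barrier in electronic energy above the minimum at the reactant end of the path at ωB97M-V/def2-TZVP//B3LYP-D3(BJ)/def2-SVP in the gas phase that comes to 74.5 kcal/mol. For the products you get a reaction energy in electronic energy between the minima at the two ends of the path at ωB97M-V/def2-TZVP//B3LYP-D3(BJ)/def2-SVP in the gas phase that comes to 27.0 kcal/mol. And the shift this time? For this last level, going from B3LYP-D3(BJ)/def2-SVP to ωB97M-V/def2-TZVP//B3LYP-D3(BJ)/def2-SVP, in electronic energy in the gas phase, raises the barrier, counted from the minimum at the reactant end of the path, by 3.2 kcal/mol.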